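`[N-:6]=[N+:7]=[O:8].CC(C)(C)OC(=O)[CH:2]=[CH2:4]>>CC(C)(C)OC(=O)[C@H:2]1[O:8][N:7]=[N:6][CH2:4]1`

`[N-:6]=[N+:7]=[O:8].CC(C)(C)[CH:2]=[CH2:4]>>CC(C)(C)[C@H:2]1[O:8][N:7]=[N:6][CH2:4]1`

As drawn, from left to right, either reaction is a 1,3-dipolar cycloaddition of nitrous oxide to an alkene.

Common to the tert-butoxycarbonyl member and the tert-butyl member is nitrous oxide, a chain of three atoms drawn with N6 at one end, N7 in the centre and O8 at the other end. N6 carries the formal negative charge and N7 the formal positive charge. Also common is the alkene unit, in which C2 bears one hydrogen and the varied group, while C4 is a terminal methylene end. In each reaction two bonds form, O8-C2 and N6-C4. C2-C4 drops to a single bond, and so does O8-N7. No bond is drawn as breaking. The one group that differs stands on C2, an atom that gains a bond. In the tert-butoxycarbonyl member it is an ester group, joined to C2 through its carbonyl carbon, with a tert-butyl group on its single-bonded oxygen. In the tert-butyl member a quaternary carbon bearing three methyl groups is joined directly to C2. Each product is an uncharged five-membered ring that runs from C2 through O8, N7, N6 and C4 back to C2. The varied group stays on C2, outside the ring, and C2 is a stereocentre in each drawn product.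

At 1.0 kcal/mol or less a gap counts as too close to call; the geometries come from B3LYP-D3(BJ)/def2-SVP for both levels; both members' barriers are counted from the separated molecules; all barriers here are electronic energies in the gas phase. At B3LYP/def2-SVP one finds a barrier of 27.2 kcal/mol for the tert-butoxycarbonyl member and of 27.1 kcal/mol for the tert-butyl member; the gap, 0.1 kcal/mol, is too close to call. At B3LYP-D3(BJ)/def2-SVP the calculation gives 22.7 kcal/mol for the tert-butoxycarbonyl member and 21.6 kcal/mol for the tert-butyl member, a gap of 1.1 kcal/mol with the tert-butyl member as the lower. Set against B3LYP/def2-SVP, B3LYP-D3(BJ)/def2-SVP moves the tert-butoxycarbonyl member's barrier by -4.5 kcal/mol and the tert-butyl member's by -5.5 kcal/mol; the gap between the two, counted as the tert-butyl member's barrier less the tert-butoxycarbonyl member's, changes from -0.1 kcal/mol to -1.1 kcal/mol, by 1.0 kcal/mol. Across 245 counted pairs of 216 reactions in this class, barriers move by 5.6 kcal/mol in the median, gaps by 0.4 kcal/mol, each taken without its sign; in eight of ten pairs the gap moves by 0.8 kcal/mol at most; the order that is called at B3LYP/def2-SVP, in 124 pairs, stands at B3LYP-D3(BJ)/def2-SVP in 110, is turned round in none and is too close to call in 14; this pair is among those counted. For a further pair of this class, carry the gap over from B3LYP/def2-SVP to B3LYP-D3(BJ)/def2-SVP unchanged and allow 0.8 kcal/mol, which covers eight cases of ten; a barrier by itself moves by 5.6 kcal/mol in the median, at least twice as far as a gap (0.4 kcal/mol); the 0.8 kcal/mol comes from the spread of the gaps' moves and says nothing of the error of either level. This pair's own move of the gap, 1.0 kcal/mol, lies beyond the 0.8 kcal/mol that covers eight cases of ten; at B3LYP/def2-SVP the two are too close to call; at B3LYP-D3(BJ)/def2-SVP the tert-butyl member has the lower barrier.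

How often such an estimate holds was counted on some computed cases of the class; for further cases it may hold less often.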